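Read the structures first: `CC[N+:6](=[CH2:5])[O-:9].C[C:4](C)=[CH:1]CC#N>>CC[N:6]1[CH2:5][C@@H:1](CC#N)[C:4](C)(C)[O:9]1`. What sits on the reacting atoms? N6 carries an ethyl group and a formal positive charge, O9 carries a formal negative charge, and C5 is a methylene end double-bonded to N6. In the other partner, C4 bears two methyl groups, while C1 bears one hydrogen and a cyanomethyl group. Two bonds must form, C5-C1 and O9-C4. C5-N6 drops to a single bond. C1-C4 drops to a single bond. The product holds a five-membered ring.

As drawn, from left to right, this step is a 1,3-dipolar cycloaddition of a nitrone to an alkene.

What was to be expected of the barrier? The forecaster reasoned that the alkyl groups should raise the alkene's filled orbital and help. It reasoned that the two methyl groups on C4 would impose a cost, and it judged the cyanomethyl group weakly withdrawing and remote. That cost at C4 was expected to nudge the barrier upward. For the whole step, the forecaster expected two new sigma bonds to outweigh the lost carbon-carbon pi bond and the nitrone pi system, and it expected the new quaternary centre at C4 to temper that gain.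

A number needs a convention before it means anything. The setting, unless another is named: electronic energy, ωB97M-V/def2-TZVP//B3LYP-D3(BJ)/def2-SVP, the gas phase, with a barrier measured from the separated molecules. The calculated saddle point is exo, and its reacting atoms form a ring of five. Its height is a barrier of 12.3 kcal/mol at ωB97M-V/def2-TZVP//B3LYP-D3(BJ)/def2-SVP in the gas phase, in electronic energy, above the separated molecules. The blind forecast of 16.0 kcal/mol for the barrier in electronic energy above the separated molecules at ωB97M-V/def2-TZVP//B3LYP-D3(BJ)/def2-SVP in the gas phase lies 3.7 kcal/mol over the calculated value.

Is bare electronic energy enough to quote? Counting zero-point energy gives a barrier of 13.5 kcal/mol at ωB97M-V/def2-TZVP//B3LYP-D3(BJ)/def2-SVP in the gas phase, in electronic energy with zero-point energy, above the separated molecules. For enthalpy there is a barrier of 12.9 kcal/mol at ωB97M-V/def2-TZVP//B3LYP-D3(BJ)/def2-SVP in the gas phase, in enthalpy, above the separated molecules. Free energy brings in a barrier of 27.0 kcal/mol at ωB97M-V/def2-TZVP//B3LYP-D3(BJ)/def2-SVP in the gas phase, in free energy (harmonic, 1 atm), above the separated molecules. A second standard state yields a barrier of 25.1 kcal/mol at ωB97M-V/def2-TZVP//B3LYP-D3(BJ)/def2-SVP in the gas phase, in free energy (harmonic, 1 M), above the separated molecules.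

What of the softest vibrations? The treatment of low modes after Grimme gives each vibration an entropy between that of a harmonic oscillator and that of a free rotor, closer to the rotor the softer the vibration, while zero-point energy and enthalpy stay harmonic. Treated so, the saddle point shows a barrier of 27.4 kcal/mol at ωB97M-V/def2-TZVP//B3LYP-D3(BJ)/def2-SVP in the gas phase, in free energy (low modes after Grimme, 1 atm), above the separated molecules. The second standard state then shows a barrier of 25.5 kcal/mol at ωB97M-V/def2-TZVP//B3LYP-D3(BJ)/def2-SVP in the gas phase, in free energy (low modes after Grimme, 1 M), above the separated molecules.

From where should the count start? The two partners also form a complex, which is a starting point of its own. From that zero the calculation finds a barrier of 20.7 kcal/mol at ωB97M-V/def2-TZVP//B3LYP-D3(BJ)/def2-SVP in the gas phase, in electronic energy, above the complex of the two partners. The free energy from there is a barrier of 22.4 kcal/mol at ωB97M-V/def2-TZVP//B3LYP-D3(BJ)/def2-SVP in the gas phase, in free energy (harmonic, 1 atm), above the complex of the two partners.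

How far apart do the two zeros lie? Counted from the complex of the two partners the barrier in electronic energy at B3LYP-D3(BJ)/def2-SVP in the gas phase is 11.4 kcal/mol higher than counted from the separated molecules. One caution: in a basis of this size each partner borrows the other's basis functions once the two are close, which lowers the complex and the transition state by a few kcal/mol against the separated molecules (basis-set superposition).

Where does the step lead? The step has a -19.7 kcal/mol reaction energy at B3LYP-D3(BJ)/def2-SVP in the gas phase, in electronic energy, between the minima at the two ends of the path. It also has a -27.0 kcal/mol reaction energy at ωB97M-V/def2-TZVP//B3LYP-D3(BJ)/def2-SVP in the gas phase, in electronic energy, between the minima at the two ends of the path. Counted between the separate molecules, it has a -37.3 kcal/mol reaction energy at ωB97M-V/def2-TZVP//B3LYP-D3(BJ)/def2-SVP in the gas phase, in electronic energy, between the separate, relaxed molecules of the two sides. On the energy of the whole step, the blind forecast of -28.0 kcal/mol for the reaction energy in electronic energy between the separate, relaxed molecules of the two sides at ωB97M-V/def2-TZVP//B3LYP-D3(BJ)/def2-SVP in the gas phase lies 9.3 kcal/mol over the calculated value.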